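The diene `[CH2:6]=[CH:3][C:4](=[CH2:9])F` carries a fluorine on the inner carbon C4, which lies between the methylene end C9 and C3; the other methylene end, C6, hangs on C3. In the partner `[CH2:5]=[CH:7]C(=O)N(C)C`, the dimethylamide group sits on C7, and C5 is an unsubstituted methylene end. As drawn, C6-C5 forms and C9-C7 forms, so a ring of six atoms closes. C6-C3, C4-C9 and C5-C7 each drop to a single bond, and C3-C4 rises to a double bond that keeps the fluorine on C4. The whole change is `F[C:4]([CH:3]=[CH2:6])=[CH2:9].CN(C)C(=O)[CH:7]=[CH2:5]>>CN(C)C(=O)[C@@H:7]1[CH2:9][C:4](F)=[CH:3][CH2:6][CH2:5]1`, taken through an endo transition state with the amide carbonyl group s-cis to the reacting double bond beside it.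

From the structures alone, the forecaster reasoned that the nitrogen lone pair feeds into the carbonyl group and should leave the alkene poorly prepared for the diene. The forecaster thought that the fluorine would help hardly at all. It expected a further cost for bringing the diene into its reactive shape. For the reaction energy, the forecaster reasoned that trading two pi bonds for two sigma bonds should release much energy, and that the lost conjugation of the amide should take some of it back.

On conventions, what follows is electronic energy at ωB97M-V/def2-TZVP on geometries from B3LYP-D3(BJ)/def2-SVP in the gas phase wherever nothing else is named, with each barrier counted from the separated molecules. For this saddle point the calculation gives a barrier of 17.8 kcal/mol in electronic energy above the separated molecules at ωB97M-V/def2-TZVP//B3LYP-D3(BJ)/def2-SVP in the gas phase. On the height of the barrier, the blind forecast of 23.5 kcal/mol for the barrier in electronic energy above the separated molecules at ωB97M-V/def2-TZVP//B3LYP-D3(BJ)/def2-SVP in the gas phase came out 5.7 kcal/mol too high. The product side lies at a reaction energy of -48.1 kcal/mol in electronic energy between the separate, relaxed molecules of the two sides at ωB97M-V/def2-TZVP//B3LYP-D3(BJ)/def2-SVP in the gas phase. On that quantity, the blind forecast of -39.0 kcal/mol for the reaction energy in electronic energy between the separate, relaxed molecules of the two sides at ωB97M-V/def2-TZVP//B3LYP-D3(BJ)/def2-SVP in the gas phase came out 9.1 kcal/mol too high.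

The barrier depends on the level applied to the one geometry: the same saddle point gives a barrier in electronic energy above the separated molecules in the gas phase of 10.9 kcal/mol at B3LYP-D3(BJ)/def2-SVP, 17.0 kcal/mol at M06-2X/def2-TZVP, 18.7 kcal/mol at ωB97X-D/def2-TZVP and 17.8 kcal/mol at ωB97M-V/def2-TZVP. Against the geometry's own level, going from B3LYP-D3(BJ)/def2-SVP to M06-2X/def2-TZVP//B3LYP-D3(BJ)/def2-SVP, in electronic energy in the gas phase, raises the barrier by 6.1 kcal/mol. Likewise, going from B3LYP-D3(BJ)/def2-SVP to ωB97X-D/def2-TZVP//B3LYP-D3(BJ)/def2-SVP, in electronic energy in the gas phase, raises the barrier by 7.8 kcal/mol.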